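Look at the reactant as drawn, `C[O:1][CH:5](C)[C:3](C)(N)[OH:6]`, and ask yourself what sits on the two carbons in the middle. C5 bears a hydrogen, a methyl group and the methoxy oxygen O1. Its neighbour C3 bears a methyl group, an amino group and the hydroxyl oxygen O6. The two carbons are bonded to each other, and that bond is drawn the same on both sides. Now look at the product, `C[O:1][C:3](C)(N)[CH:5](C)[OH:6]`. What has changed? The two oxygen groups have exchanged carbons. In the product the methoxy oxygen O1 sits on C3, beside the amino group, and the hydroxyl oxygen O6 sits on C5.

Count the bonds with me. C3-O6 breaks and C5-O1 breaks. C3-O1 forms and C5-O6 forms. That makes four changing bonds among four atoms, and at the transition state these reacting atoms form a ring of four atoms. Each oxygen keeps its own substituent: the methyl group stays on O1 and the hydrogen stays on O6.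

Before you see any number, what would one expect? A blind forecast was made from the structures alone, and its reasoning is worth hearing. The forecaster reasoned that two strong carbon-oxygen bonds would be loosened at once while the new ones were only partly made. It reasoned that the small ring would force poor overlap at the bridging oxygens, so the step should be costly. The forecaster thought that the amino group would bring the cost down somewhat and that it could not take away the price of the four-centre core.

On the balance between the bonds, the forecaster reasoned that the amino lone pair would donate to C3 as its bond to O6 loosened, and that this would give C3 cationic character. The forecaster thought that C5 would tolerate positive charge poorly and that its bond to O1 would resist breaking. It expected the bond C3-O1 that forms to be further along than the bond C5-O1 that breaks. The forecaster expected the forming contact of O1 to be somewhat shorter than its breaking one.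

Now to the saddle point itself. Which carbon holds the two oxygens closer there? Take the two breaking bonds and then the two forming ones: C5-O1 at the transition state, 1.96 Å, is shorter than C3-O6, 2.15 Å, and C5-O6 at the transition state, 1.93 Å, is shorter than C3-O1, 2.22 Å. On the bond from O1 to C5: the blind forecast of 2.05 Å for C5-O1 at the transition state is 0.09 Å longer than the calculated value and counts as a hit. On the contact from O1 to C3: the forecast of 1.95 Å for C3-O1 is 0.27 Å shorter than the calculated value.

Distances are one measure; how far has each bond come in its bonding? A word on terms before we go on: by bond order is meant the Wiberg bond order in the IAO basis, by charge the IAO charge, at B3LYP-D3(BJ)/def2-SVP on the data set's geometries. Take the two bonds at C3: C3-O6 has made 79% of its change in bond order at the transition state, and C3-O1 has made 13% of its change in bond order. Take the two bonds at C5: C5-O1 has made 62% of its change in bond order, and C5-O6 has made 42% of its change in bond order. On the two bonds of the methoxy oxygen: the blind forecast that C3-O1 would be further along than C5-O1 at the transition state does not hold: C5-O1 is further along than C3-O1 at the transition state. At C3 itself, C3-O6 is further along than C3-O1 at the transition state.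

Where does the charge sit in this ring? On the two carbons the calculation gives a charge of 0.34 e on C3 at the transition state and a charge of 0.12 e on C5. On the two oxygens it gives a charge of -0.60 e on O1 and a charge of -0.73 e on O6.

Does the saddle point look like the reactant or like the product? Over the whole ring, the four forming and breaking bonds have made 49% of their change in bond order on average at the transition state, and the transition state is central.

Only now comes the question of energy: how high is the barrier? What follows is electronic energy at B3LYP-D3/TZVP in the gas phase wherever nothing else is named, with each barrier counted from the reactant as the data set optimised it on its own. The energies are the RGD1 data set's own, at B3LYP-D3/TZVP; the set assigned the saddle point to this reaction with a trained classifier and reports no path followed from it at a DFT level; bond orders and charges are ours, at B3LYP-D3(BJ)/def2-SVP on the data set's geometries. The data set lists this step in the opposite direction: the side told here as the reactant is the one that it lists as the product, and the barrier told here is counted from the data set's own energies of the saddle point and of that side. For the exchange of the two oxygens the calculation gives a barrier of 66.4 kcal/mol in electronic energy at B3LYP-D3/TZVP in the gas phase (above the reactant as the data set optimised it on its own). On the height: the blind forecast of 44.0 kcal/mol for the barrier in electronic energy at B3LYP-D3/TZVP in the gas phase (above the reactant as the data set optimised it on its own) lies 22.4 kcal/mol under the calculated value. How do the two sides compare? The calculation gives a reaction energy of -0.4 kcal/mol in electronic energy at B3LYP-D3/TZVP in the gas phase (between the molecules of the two sides, each as the data set optimised it on its own). For the way back it gives a 66.9 kcal/mol reverse barrier in electronic energy at B3LYP-D3/TZVP in the gas phase (above the product as the data set optimised it on its own).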